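How high is the barrier when the saturated carbocycle of this amide leaves its starting shape? The answer begins with the drawing, `C=CCOc1ccc(/C=C(\C)C(=O)[NH:9][C@@H:4]2[C@H:3]([OH:6])[C@@H:1]([OH:5])[CH2:10][CH2:2][C@@H:7]2[OH:8])cc1O`. Read the ring before anything else: the carbons C4-C3-C1-C10-C2-C7 run in sequence, and the bond C7-C4 closes them into a cycle. The motion is a cyclohexane ring leaving its chair. Now go round the substituents. C4 holds the amide nitrogen N9, which leads through a carbonyl group to an alkene bearing a methyl group and then to a benzene ring with a hydroxyl group and an allyl ether. C3 holds the hydroxyl oxygen O6, C1 holds the hydroxyl oxygen O5, and C7 holds the hydroxyl oxygen O8, while C10 and C2 are methylene carbons. The aromatic arm hangs from N9, outside the moving ring, and swings along with C4 as the ring folds. Behind both energies and geometries stands the neural network potential OrbMol v2. The wedges in the drawing fix the configuration at each substituted ring carbon, yet they leave the shape of the ring open. Which substituents point along the ring axis in the starting chair, and which lie around its rim? Is this chair the lower of the two available to the ring? What shape does the ring reach, and how far does its puckering change on the way? What does the return cost, and does free energy alter the answer? In the chair, N9 on C4 is axial, O6 on C3 is equatorial, O5 on C1 is equatorial and O8 on C7 is equatorial. Whether this chair is the lower of the two was not computed. A chair stands at the start and a twist-boat at the end. The total pucker of the ring goes from 0.58 Å in the chair to 0.58 Å at the transition state and to 0.77 Å in the twist-boat. With the shapes settled, the energies can be read in turn. Counting starts at the starting minimum, in gas-phase electronic energy, except where stated. The ring leaves the chair over a barrier of 11.7 kcal/mol in electronic energy. The path began from one starting conformer. The end lies 6.5 kcal/mol above the start in electronic energy, and the twist-boat goes back over a return barrier of 5.2 kcal/mol in electronic energy. Adding the thermal terms gives 11.6 kcal/mol as the free energy of activation at 298 K (low modes after Grimme). The potential imitates ωB97M-V with def2-TZVPD. The free energy of the step at 298 K comes to 6.5 kcal/mol. This is the first leg of a ring inversion; the way on to the other chair was not computed.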